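The bonds to be made in `CC(C)/[CH:5]=[S+:9]/[O-:4].c1cc(C[C:8]#[CH:6])co1>>CC(C)[C@@H:5]1[S:9][O:4][CH:6]=[C:8]1Cc1ccoc1` are C5-C8 and O4-C6, and no bond is broken outright.

As drawn, from left to right, this step is a 1,3-dipolar cycloaddition of a sulfine (a thiocarbonyl oxide) to an alkyne.

What is the sulfine here? It is `CC(C)/[CH:5]=[S+:9]/[O-:4]`. Its carbon C5 carries a hydrogen and an isopropyl group and is joined by a double bond to S9. S9 bears a formal positive charge and a single bond to O4, and O4 bears a formal negative charge. The three atoms C5, S9 and O4 make an open chain, and its two ends, C5 and O4, are the atoms that take up new bonds.

What is the alkyne? It is `[CH:6]#[C:8]Cc1ccoc1`. C6 is the terminal carbon and carries a hydrogen. C8, its partner in the triple bond, carries a methylene group, and this methylene group links to a carbon of a furan ring, one that is not next to the ring oxygen. The furan ring and the methylene group take no part in any bond that changes.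

Which end of the chain goes to which carbon of the alkyne? C5 is joined to C8, the carbon with the methylene group. O4 is joined to C6, the terminal carbon, which keeps its hydrogen.

What becomes of the multiple bonds? C5-S9 drops to a single bond, and C8-C6 drops to a double bond. S9 and O4 are drawn with a single line on both sides of the arrow.

What is new in the product, `CC(C)[C@@H:5]1[S:9][O:4][CH:6]=[C:8]1Cc1ccoc1`? A closed ring runs through C5, S9, O4, C6 and C8, with S9 and O4 as neighbours in it and no formal charge left. C5 now bears four different groups and is a stereocentre, drawn as one of its two mirror forms.

Counted from the separated molecules; in this class two molecules meet at the saddle point; all at B3LYP-D3(BJ)/def2-SVP, geometries and harmonic frequencies too, as ideal gases at 298.15 K and 1 atm each. Added here are the changes in zero-point energy and thermal enthalpy and the entropy term, which is minus the temperature times the change in entropy. This reaction's barrier: 10.7 kcal/mol in electronic energy, 25.4 kcal/mol in free energy; the correction is +14.7 kcal/mol. By itself the entropy term is +13.9 kcal/mol: two molecules that moved freely are one unit at the saddle point, and that motion is now vibration. 615 reactions of the class are counted: their median correction is +13.8 kcal/mol, and four of five run from +12.6 kcal/mol to +15.3 kcal/mol; here it lies inside that range. What to try on a further reaction of the class: add 13.8 kcal/mol, allow a margin of 1.5 kcal/mol; at least four cases in five stayed inside that. Here: 10.7 kcal/mol plus 13.8 kcal/mol makes 24.5 kcal/mol, against 25.4 kcal/mol computed: 0.9 kcal/mol apart, inside the margin.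

How often such an estimate holds was counted on some computed cases of the class; for further cases it may hold less often.

A basis as small as def2-SVP describes oxidised sulfur poorly. B3LYP-D3(BJ)/def2-SVP puts this step's electronic barrier too low: on the same geometries ωB97M-V/def2-TZVP gives 21.8 kcal/mol.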